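`COC(=O)[C:2](S(C)(=O)=O)=[N+:4]=[N-:1].FC[C:3]#[CH:7]`

Two groups sit on the diazo carbon C2 and one on the alkyne carbon C3 in `COC(=O)[C:2](S(C)(=O)=O)=[N+:4]=[N-:1].FC[C:3]#[CH:7]>>COC(=O)[C@@:2]1(S(C)(=O)=O)[N:4]=[N:1][CH:7]=[C:3]1CF`. The step drawn here, read from left to right, is a 1,3-dipolar cycloaddition of a diazo compound to an alkyne. The diazo compound bears a methyl ester group and a methylsulfonyl group on C2, which holds no hydrogen. Its chain runs from C2 through N4 to N1, with double bonds C2-N4 and N4-N1 as drawn, a formal positive charge on N4 and a formal negative charge on N1. Its reaction partner is a terminal alkyne: C7 bears a hydrogen, and C3 bears a fluoromethyl group. Two bonds form: C2-C3 joins the diazo carbon to the substituted alkyne carbon, and N1-C7 joins the terminal nitrogen to the alkyne carbon with the hydrogen. These new bonds close a five-membered ring of C2, N4, N1, C7 and C3 in the product, with no formal charge on either nitrogen. C2-N4 drops to a single bond, and C3-C7, a triple bond in the alkyne, is a double bond in the product. The fluoromethyl group stands on the ring carbon C3 next to C2, and the hydrogen on C7 stands next to N1. C2 has four different neighbours in the product, the ester carbon, the sulfur, N4 and C3, and the product is drawn as a single enantiomer. A barrier is counted from the separated molecules; the level is B3LYP-D3(BJ)/def2-SVP throughout, and the kind of energy is electronic; the structures are the gas-phase ones throughout, and a solvent model is laid on them in single-point calculations. From the gas phase to a conductor-like polarizable continuum model of toluene this step's barrier goes from 10.7 kcal/mol to 12.5 kcal/mol; the shift with the change of medium is +1.8 kcal/mol. Looking at all 739 counted steps of this class, the barrier shifts by a median of +1.0 kcal/mol, in eight of ten steps by +0.1 kcal/mol to +1.7 kcal/mol; this step, itself counted, lies above that span. For a further step that belongs to this class, to get the barrier in the conductor-like model of toluene, add 1.0 kcal/mol to the one in the gas phase, the margin being 0.9 kcal/mol, the farthest that the span runs from its median; what the margin covers is the shift's spread among the counted steps, not a model's error; more than half of the median shift is margin here (0.9 kcal/mol of 1.0 kcal/mol): the direction carries to a further step, the size much less so. For the step at hand, 10.7 kcal/mol plus 1.0 kcal/mol gives 11.7 kcal/mol; the calculation in the conductor-like model of toluene gives 12.5 kcal/mol; the gap, 0.8 kcal/mol, lies inside the margin; without the 1.0 kcal/mol of the rule the gap is 1.8 kcal/mol; the margin goes by the span's longer side, so a step past the end that lies nearer the median may still be inside it. B3LYP-D3(BJ)/def2-SVP puts this step's gas-phase barrier too low: on the same geometries ωB97M-V/def2-TZVP gives 19.1 kcal/mol.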